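Which bonds have to be made and broken in `Cl[C:5]#[CH:3].Cl[B:8](Cl)[Cl:2]>>Cl/[C:5](=[CH:3]/[B:8](Cl)Cl)[Cl:2]`? The step drawn here, read from left to right, is a haloboration of an alkyne, boron and the halogen adding to one side over four centres. You make two bonds, C3-B8 and C5-Cl2, and you break one, B8-Cl2. What do you start from? On the left stands chloroethyne, an alkyne whose C5 carries a chlorine and whose C3 carries a hydrogen. Beside it stands boron trichloride, with three chlorines on B8, and Cl2 is one of them. What do you get? You get one molecule, an alkene with boron on one carbon and chlorine on the other. Look at each reacting atom in turn. Cl2 passes from B8 to C5, and C5 then bears two chlorines. C3 bears a hydrogen and B8, and B8 bears two chlorines. C3-C5, a triple bond on the left, is drawn as a double bond on the right. Electronic energies in the gas phase are used throughout; by reaction energy is meant the difference between the separate, relaxed molecules of the two sides; both levels are run on one set of geometries, from B3LYP-D3(BJ)/def2-SVP. For this step the calculation gives a reaction energy of -22.3 kcal/mol at M06-2X/def2-TZVP and of -23.9 kcal/mol at ωB97M-V/def2-TZVP; the shift is -1.6 kcal/mol. Within the class, over 62 counted steps, the median shift is -1.2 kcal/mol and eight of ten fall between -1.7 kcal/mol and -0.5 kcal/mol; among those counted, this step lies inside that span. With a further step of this class in hand, the estimate of the reaction energy at ωB97M-V/def2-TZVP is the value at M06-2X/def2-TZVP less 1.2 kcal/mol, give or take 0.7 kcal/mol, as far as that span reaches from the median; such a margin covers the move from one level to the other and says nothing of the error left at the second. For this step the rule yields -22.3 kcal/mol less 1.2 kcal/mol, that is -23.5 kcal/mol, against -23.9 kcal/mol at ωB97M-V/def2-TZVP, a gap of 0.4 kcal/mol, inside the margin.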